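Bonds to go in `COC(=O)[C@H]1[C@@H](Cl)[C@@H:7]2[CH:4]=[CH:2][C@H:6]1[C:3](=O)[O:1]2>>O=[C:3]=[O:1].COC(=O)[C@H]1[C@@H](Cl)[CH:7]=[CH:4][CH:2]=[CH:6]1`: C6-C3 and C7-O1 break, and no new bond joins two atoms that were apart. Notes on the reactant: one molecule, a chlorinated methyl ester that also carries a lactone. C3 is the lactone carbonyl carbon, singly bonded to O1, and the pair C3 and O1 forms a short link between C6 and C7. A second link between those same two atoms runs through C2 and C4, which share a double bond, with C2 on C6 and C4 on C7. A third link runs through two saturated carbons. The one on C7 bears chlorine and a hydrogen; the one on C6 bears the methyl ester group and a hydrogen. C6 and C7 each carry one hydrogen of their own. C3 and O1 leave as carbon dioxide, in which O1-C3 rises to a double bond. In the carbon framework, C6-C2 rises to a double bond, as does C4-C7, and C2-C4 drops to a single bond. The six-carbon ring left behind is a cyclohexadiene.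

For this reaction's class there is a card (the numbers of one class's reactions, counted together), made from 34 reactions that we computed ourselves; as drawn, each is a retro-Diels-Alder loss of carbon dioxide from the bicyclic adduct of a 2-pyrone and an alkene; without exception they start from the adduct of 2-pyrone and a 1,2-disubstituted alkene. At ωB97M-V/def2-TZVP//B3LYP-D3(BJ)/def2-SVP in the gas phase, all energies are electronic; a barrier counts from the minimum at the reactant end of the path. With 39.5 kcal/mol as their median, eight of ten of the card's barriers fall between 38.1 kcal/mol and 40.4 kcal/mol. As an estimate for a member left out, the median of the others has a mean absolute error of 0.8 kcal/mol; for 94% of the members it lies within two kcal/mol. For this reaction the estimate, the median of the other members, is 39.4 kcal/mol. This reaction's own calculation finds a barrier of 41.3 kcal/mol. Of the card's barriers eight in ten fill a range, and this one lies over its upper end. Estimate and calculation lie 1.9 kcal/mol apart, the estimate too low; on the mean the card errs by 0.8 kcal/mol, so this miss is the larger. At the saddle point, C6-C3 spans 1.77 Å to 1.81 Å over the card's middle eight tenths, is estimated at 1.78 Å and calculated at 1.82 Å; C7-O1 spans 2.15 Å to 2.21 Å over the card's middle eight tenths, is estimated at 2.18 Å and calculated at 2.13 Å.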